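Take the bonds in `O=C(C(F)(F)F)[C:3](C(=O)C(F)(F)F)=[S+:9][O-:5].c1coc([C:8]#[CH:4])n1>>O=C(C(F)(F)F)[C:3]1(C(=O)C(F)(F)F)[S:9][O:5][C:8](c2ncco2)=[CH:4]1`. C3-C4 and O5-C8 have to form, and neither of them exists on the left. Nothing is drawn as breaking. C3-S9, drawn double on the left, drops to a single bond, and C4-C8, drawn triple on the left, is drawn double on the right.

The step drawn here, read from left to right, is a 1,3-dipolar cycloaddition of a sulfine (a thiocarbonyl oxide) to an alkyne.

Partner A is `O=C([C:3](=[S+:9][O-:5])C(=O)C(F)(F)F)C(F)(F)F`, which bears C3, O5 and S9, and partner B is `[CH:4]#[C:8]c1ncco1`, which bears C4 and C8. Now look at what you have on the reacting atoms. C3 carries two trifluoroacetyl groups, C8 carries the oxazole ring, and C4 carries one hydrogen. S9 is drawn with a formal positive charge and O5 with a formal negative one.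

That leaves you with several open questions. Does the path pause on the way? How far has each new bond come at the transition state? Which partner gives electrons to the other? What does it cost to bend the two partners into shape? How high is the climb, and where does the step end?

Take the pause straight away: the path runs in one stage.

Next, the geometry. The reacting atoms form a ring of five atoms at the transition state, and there you find lengths of 2.13 Å for C3-C4 and 2.19 Å for O5-C8 at the transition state. For the product end, the optimised structure has a C3-C4 distance of 1.51 Å at the product end of the path and an O5-C8 distance of 1.35 Å.

How far have the new bonds come, then? To answer that you need a measure: the bond orders are of Wiberg's kind, in the IAO basis and the charges are IAO charges, at B3LYP-D3(BJ)/def2-SVP. The transition state carries a bond order of 0.38 for C3-C4 at the transition state and a bond order of 0.27 for O5-C8. Of the bonds that the partners bring along, the same structure shows a bond order of 1.19 for C3-S9 and a bond order of 2.36 for C4-C8. Put on a scale from reactant to product, C3-C4 has made 38% of its change in bond order, and O5-C8 has made 25% of its change in bond order. On average the two forming bonds stand at 32% of their change in bond order, and the transition state is early.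

Which way do the electrons go? Partner B has given up 0.14 e of charge at the transition state, and partner A has taken up 0.14 e of charge at the transition state. Turn to the frontier orbitals for the same question, and you see that the gap from the HOMO of partner A to the LUMO of partner B at B3LYP-D3(BJ)/def2-SVP, 7.2 eV, is larger than the gap from the HOMO of partner B to the LUMO of partner A at B3LYP-D3(BJ)/def2-SVP, 2.1 eV.

Now to the energies: energies are given in enthalpy at ωB97M-V/def2-TZVP//B3LYP-D3(BJ)/def2-SVP in the gas phase and a barrier is counted from the separated molecules, unless something else is named. The calculation gives a 23.3 kcal/mol barrier above the separated molecules, in enthalpy at ωB97M-V/def2-TZVP//B3LYP-D3(BJ)/def2-SVP in the gas phase.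

What about the cost of bending? The 15.4 kcal/mol of electronic energy to distort partner A, the 10.6 kcal/mol of electronic energy to distort partner B and the electronic interaction energy of -15.5 kcal/mol between them add up to the barrier of 10.5 kcal/mol in electronic energy above the separated molecules at B3LYP-D3(BJ)/def2-SVP in the gas phase.

And where does the step end? You arrive at a reaction energy that comes to -54.9 kcal/mol between the separate, relaxed molecules of the two sides, in enthalpy at ωB97M-V/def2-TZVP//B3LYP-D3(BJ)/def2-SVP in the gas phase.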